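Read from the drawn structures, the four-carbon partner `F/[CH:9]=[CH:1]/[CH:3]=[CH2:2]` carries a fluorine on C9 and ends in an unsubstituted methylene group at C2. The two-carbon partner `CO/[CH:7]=[CH:5]/C=O` bears a methoxy group on C7 and an aldehyde group on C5. In the product `CO[C@H:7]1[CH2:2][CH:3]=[CH:1][C@@H:9](F)[C@@H:5]1C=O` two new bonds stand, C2-C7 and C9-C5, and a six-membered carbocycle results. C2-C3, C1-C9 and C7-C5 each drop to a single bond, while C3-C1 rises to a double bond. The saddle point is exo, with the fluorinated partner s-cis, and its reacting atoms form a ring of six.

How high is the barrier of this one saddle point, and how does the answer depend on the kind of energy quoted and on the zero chosen? A convention is needed at the outset: energies are given in electronic energy at ωB97M-V/def2-TZVP//B3LYP-D3(BJ)/def2-SVP in the gas phase, unless something else is named, and a barrier is counted from the separated molecules. In that convention the calculation gives a 24.1 kcal/mol barrier in electronic energy above the separated molecules at ωB97M-V/def2-TZVP//B3LYP-D3(BJ)/def2-SVP in the gas phase.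

The kind of energy is varied with the zero kept fixed. Zero-point energy comes next, and the computed value is a 25.7 kcal/mol barrier in electronic energy with zero-point energy above the separated molecules at ωB97M-V/def2-TZVP//B3LYP-D3(BJ)/def2-SVP in the gas phase. The thermal correction leads to a 24.8 kcal/mol barrier in enthalpy above the separated molecules at ωB97M-V/def2-TZVP//B3LYP-D3(BJ)/def2-SVP in the gas phase. With the harmonic entropy included, the same saddle point stands at a 38.8 kcal/mol barrier in free energy (harmonic, 1 atm) above the separated molecules at ωB97M-V/def2-TZVP//B3LYP-D3(BJ)/def2-SVP in the gas phase. The treatment of low modes after Grimme lets the entropy of each vibration lie between that of a harmonic oscillator and that of a free rotor, the softer vibrations lying closer to the rotor, while zero-point energy and enthalpy remain harmonic. Applied to this step it yields a 39.3 kcal/mol barrier in free energy (low modes after Grimme, 1 atm) above the separated molecules at ωB97M-V/def2-TZVP//B3LYP-D3(BJ)/def2-SVP in the gas phase. A change of standard state then produces a 37.4 kcal/mol barrier in free energy (low modes after Grimme, 1 M) above the separated molecules at ωB97M-V/def2-TZVP//B3LYP-D3(BJ)/def2-SVP in the gas phase.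

The remaining question is the starting point of the count. The two partners form a complex ahead of the saddle point, and this complex is a second possible zero. Referred to it, the optimised structures give a 24.8 kcal/mol barrier in electronic energy above the complex of the two partners at ωB97M-V/def2-TZVP//B3LYP-D3(BJ)/def2-SVP in the gas phase. The free energy quoted from this zero is a 29.3 kcal/mol barrier in free energy (harmonic, 1 atm) above the complex of the two partners at ωB97M-V/def2-TZVP//B3LYP-D3(BJ)/def2-SVP in the gas phase. How far apart do the two zeros lie at the level of the geometry optimisation? There, counted from the complex of the two partners the barrier in electronic energy at B3LYP-D3(BJ)/def2-SVP in the gas phase is 2.8 kcal/mol higher than counted from the separated molecules. One caution: in a basis of this size each partner borrows the other's basis functions once the two are close, which lowers the complex and the transition state by a few kcal/mol against the separated molecules (basis-set superposition).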